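The question is how high the barrier of the step `CCC(=O)[C@H:1]1[C:7](=O)[O:4][C:2]1=C(C)C>>CCC(=O)[CH:1]=[C:2]=C(C)C.O=[C:7]=[O:4]` is, and what the quoted number depends on. The reactant has a four-membered ring made of three carbon atoms and one oxygen atom. C1 carries a hydrogen and a ketone carbonyl group with an ethyl chain. C2 has an exocyclic double bond to a carbon bearing two methyl groups. C7 is the carbonyl carbon of the ring ester and is bonded to O4. C1-C7 and O4-C2 break in the same step. C1-C2 rises to a double bond, and C7-O4 rises to a double bond. The products are the allene `CCC(=O)[CH:1]=[C:2]=C(C)C` and carbon dioxide, `O=C=O`. As drawn, from left to right, this step is a loss of carbon dioxide from a 4-alkylidene beta-lactone to an allene. The transition state is s-cis: the non-reacting carbonyl group on C1 has its oxygen on the same side of its bond to C1 as the forming double bond C1-C2.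

From the structures, the forecaster reasoned that the ketone would lower the barrier relative to a plain alkyl lactone. The four-membered ring should help as well. Breaking two bonds in one step should still cost energy, since carbon dioxide would be the only strongly stabilized fragment. For the reaction energy, the forecaster argued that opening the ring and forming linear carbon dioxide would outweigh the cost of building a cumulated diene. The step should therefore run downhill, though the allene would be somewhat destabilized.

For the numbers, barriers are counted from the reactant at its lowest located minimum; unless something else is named they are given in electronic energy, in the gas phase, at ωB97M-V/def2-TZVP//B3LYP-D3(BJ)/def2-SVP. The calculation finds a 43.9 kcal/mol barrier in electronic energy above the reactant at its lowest located minimum at ωB97M-V/def2-TZVP//B3LYP-D3(BJ)/def2-SVP in the gas phase. The blind forecast of 32.0 kcal/mol for the barrier in electronic energy above the reactant at its lowest located minimum at ωB97M-V/def2-TZVP//B3LYP-D3(BJ)/def2-SVP in the gas phase lies 11.9 kcal/mol under the calculated value.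

The kind of energy comes next. Zero-point energy enters first and yields a 41.3 kcal/mol barrier in electronic energy with zero-point energy above the reactant at its lowest located minimum at ωB97M-V/def2-TZVP//B3LYP-D3(BJ)/def2-SVP in the gas phase. In enthalpy the step has a 41.8 kcal/mol barrier in enthalpy above the reactant at its lowest located minimum at ωB97M-V/def2-TZVP//B3LYP-D3(BJ)/def2-SVP in the gas phase. Free energy brings a 40.8 kcal/mol barrier in free energy (harmonic, 1 atm) above the reactant at its lowest located minimum at ωB97M-V/def2-TZVP//B3LYP-D3(BJ)/def2-SVP in the gas phase. The treatment of low modes after Grimme places the entropy of each vibration between that of a harmonic oscillator and that of a free rotor, the closer to the rotor the softer the vibration, while zero-point energy and enthalpy stay harmonic. With that treatment the step shows a 40.9 kcal/mol barrier in free energy (low modes after Grimme, 1 atm) above the reactant at its lowest located minimum at ωB97M-V/def2-TZVP//B3LYP-D3(BJ)/def2-SVP in the gas phase. The other standard state gives a 40.8 kcal/mol barrier in free energy (harmonic, 1 M) above the reactant at its lowest located minimum at ωB97M-V/def2-TZVP//B3LYP-D3(BJ)/def2-SVP in the gas phase. With the low modes treated after Grimme, it gives a 40.9 kcal/mol barrier in free energy (low modes after Grimme, 1 M) above the reactant at its lowest located minimum at ωB97M-V/def2-TZVP//B3LYP-D3(BJ)/def2-SVP in the gas phase.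

The level of theory is the next thing to vary. On the geometries optimised at B3LYP-D3(BJ)/def2-SVP, the saddle point's and those of the minima on both sides, the barrier in electronic energy above the reactant at its lowest located minimum in the gas phase comes to 40.3 kcal/mol at B3LYP-D3(BJ)/def2-SVP, 36.6 kcal/mol at B3LYP-D3(BJ)/def2-TZVP, 44.2 kcal/mol at M06-2X/6-311+G(d,p), 44.4 kcal/mol at ωB97X-D/def2-TZVP and 43.9 kcal/mol at ωB97M-V/def2-TZVP. Shift by shift, set against B3LYP-D3(BJ)/def2-SVP, B3LYP-D3(BJ)/def2-TZVP//B3LYP-D3(BJ)/def2-SVP lowers the barrier, counted from the reactant at its lowest located minimum, by 3.7 kcal/mol, both in electronic energy in the gas phase. In the same comparison, set against B3LYP-D3(BJ)/def2-SVP, M06-2X/6-311+G(d,p)//B3LYP-D3(BJ)/def2-SVP raises the barrier, counted from the reactant at its lowest located minimum, by 3.9 kcal/mol, both in electronic energy in the gas phase. Set against B3LYP-D3(BJ)/def2-SVP, ωB97X-D/def2-TZVP//B3LYP-D3(BJ)/def2-SVP raises the barrier, counted from the reactant at its lowest located minimum, by 4.1 kcal/mol, both in electronic energy in the gas phase.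

What remains is where the step leads. The path has a reaction energy in electronic energy between the minima at the two ends of the path at ωB97M-V/def2-TZVP//B3LYP-D3(BJ)/def2-SVP in the gas phase that comes to -6.3 kcal/mol. The geometry's own level has a reaction energy in electronic energy between the minima at the two ends of the path at B3LYP-D3(BJ)/def2-SVP in the gas phase that comes to -8.5 kcal/mol. The separate molecules show a reaction energy in electronic energy between the separate, relaxed molecules of the two sides at ωB97M-V/def2-TZVP//B3LYP-D3(BJ)/def2-SVP in the gas phase that comes to -2.4 kcal/mol. The blind forecast of -15.0 kcal/mol for the reaction energy in electronic energy between the separate, relaxed molecules of the two sides at ωB97M-V/def2-TZVP//B3LYP-D3(BJ)/def2-SVP in the gas phase lies 12.6 kcal/mol under the calculated value.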